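`CN(C)C(=O)[C@@H:9](C)[CH2:2][O:4][C:5](C)=[O:6]`

Take two acetate esters and change one thing: the group on C9. In one member that group is dimethylcarbamoyl, in the other acetyl(methyl)amino. You have the dimethylcarbamoyl member as a whole reaction, `CN(C)C(=O)[C@@H:9](C)[CH2:2][O:4][C:5](C)=[O:6]>>C[C:5]([OH:6])=[O:4].CN(C)C(=O)[C:9](C)=[CH2:2]`, and the reactant of the acetyl(methyl)amino member beside it, `CC(=O)N(C)[C@H:9](C)[CH2:2][O:4][C:5](C)=[O:6]`.

Read the drawing with me. H9-C9 breaks, H9-O6 forms and C2-O4 breaks. C9-C2 rises to a double bond, O4-C5 rises to a double bond and C5-O6 drops to a single bond. The reacting atoms form a ring of six atoms at the transition state, and acetic acid leaves an alkene behind.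

Where does the change sit? Right on C9, an atom that gives up its bond to H9. What does the new group do to the barrier, and what does it do to the bonds that change?

You need one convention for the energies: what follows is electronic energy at ωB97M-V/def2-TZVP on geometries from B3LYP-D3(BJ)/def2-SVP in the gas phase wherever nothing else is named, with each barrier counted from the reactant at its lowest located minimum. Now the barrier. The calculation finds that going from the acetyl(methyl)amino member to the dimethylcarbamoyl member lowers the barrier in electronic energy above the reactant at its lowest located minimum at ωB97M-V/def2-TZVP//B3LYP-D3(BJ)/def2-SVP in the gas phase by 1.1 kcal/mol, from 54.0 kcal/mol to 52.9 kcal/mol.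

Open each transition state in turn, and keep in mind that bond orders are Wiberg bond orders in the IAO basis, at B3LYP-D3(BJ)/def2-SVP. Begin at C9 itself, where the group stands. How has H9-C9 come along, and H9-O6 with it? Here the two members are about the same in the mean share of their change in bond order that the three forming and breaking bonds have made, the share of its change in bond order that H9-O6 has made, the share of its change in bond order that H9-C9 has made and the synchronicity, all at the transition state.

Now step across to C2, the neighbour of C9. How has C2-O4 come along? In the calculation, the share of its change in bond order that C2-O4 has made at the transition state of the dimethylcarbamoyl member, 57%, is smaller than that at the transition state of the acetyl(methyl)amino member, 65%.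

Look inside each member next. Which of its bonds are level with each other? H9-C9 and H9-O6 are about equally far along at the transition state of the acetyl(methyl)amino member. And for the other structure, at the transition state of the dimethylcarbamoyl member, C2-O4 and H9-C9 are about equally far along.

Where does each saddle point stand on its path? The transition state is central in both members.

And where does the step end, once acetic acid and the alkene have separated? The computed result is that the reaction energy in electronic energy between the separate, relaxed molecules of the two sides at ωB97M-V/def2-TZVP//B3LYP-D3(BJ)/def2-SVP in the gas phase for the dimethylcarbamoyl member, 18.5 kcal/mol, is higher than that for the acetyl(methyl)amino member, 17.4 kcal/mol.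

Finally, set one more comparison beside the barriers you began with, and judge it for yourself: the barrier in electronic energy above the reactant at its lowest located minimum at B3LYP-D3(BJ)/def2-SVP in the gas phase for the dimethylcarbamoyl member, 48.6 kcal/mol, is lower than that for the acetyl(methyl)amino member, 50.5 kcal/mol.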